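I make molecules for a living, so I start with the drawing, `C/[N:3]=[N+:2](\C)[N-:1]C(=O)C(F)F.C[C:9]#[CH:8]>>C[N:3]1[N:2](C)[N:1](C(=O)C(F)F)[C:9](C)=[CH:8]1`. N3 and N2 each carry a methyl group, and N1 carries a difluoroacetyl group. The carbonyl carbon of that group stands right next to N1, and the carbon beyond it holds two fluorine atoms. Formal charges sit in the same chain: plus on N2, minus on N1. On the alkyne, C9 carries a methyl group and C8 carries a hydrogen.

The step drawn here, read from left to right, is a 1,3-dipolar cycloaddition of an azimine to an alkyne.

Two bonds form, N3-C8 and N1-C9. N2 sits in the middle of the chain and takes no new bond. N3-N2 is drawn double on the left and single on the right, and C8-C9 is drawn triple on the left and double on the right. The product is a five-membered ring. In that ring, the methyl-bearing C9 is bonded to N1 with its difluoroacetyl group, and the hydrogen-bearing C8 is bonded to N3.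

The drawing leaves open where the transition state lies, how high it stands and how the bond changes spread along the path. For what comes, energies are given in electronic energy at B3LYP-D3(BJ)/def2-SVP in the gas phase, unless something else is named, and a barrier is counted from the complex of the two partners. Also, bond orders are Wiberg bond orders in the IAO basis.

Look at the two pairs of atoms that must join, N3 with C8 and N1 with C9. 2% into the stretch of the path in which the bonds change, the electronic energy at B3LYP-D3(BJ)/def2-SVP in the gas phase stands at 5.6 kcal/mol above the complex of the two partners; N3-C8 is 2.51 Å long (bond order 0.07), N1-C9 is 2.69 Å long (0.05).

Where does the transition state lie? The transition state comes at 39% of the stretch of the path in which the bonds change.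

And how far have the bond changes come there? Judged by how far the bond changes have come, the transition state is early.

How high does the transition state stand? The calculation gives a barrier in electronic energy above the complex of the two partners at B3LYP-D3(BJ)/def2-SVP in the gas phase that comes to 13.5 kcal/mol. Right beside it stands a barrier in electronic energy above the complex of the two partners at ωB97M-V/def2-TZVP//B3LYP-D3(BJ)/def2-SVP in the gas phase that comes to 17.7 kcal/mol.

In how many stages do the bonds change? Along the path the bonds change in one stage.

At what point on the path does each new bond stand at the middle of its change? N3-C8 is half changed at 50% of the stretch of the path in which the bonds change, and N1-C9 is half changed at 59% of that stretch.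

Now back to the same four atoms, N3, C8, N1 and C9. 39% into the stretch of the path in which the bonds change, the electronic energy at B3LYP-D3(BJ)/def2-SVP in the gas phase stands at 13.5 kcal/mol above the complex of the two partners; N3-C8 is 2.05 Å long (bond order 0.39), N1-C9 is 2.28 Å long (0.26).

The point at 39% of that stretch is not the path's end: its energy stands 64.3 kcal/mol above the minimum at the product end of the path. For the whole step the calculation finds a reaction energy of -50.8 kcal/mol in electronic energy between the minima at the two ends of the path at B3LYP-D3(BJ)/def2-SVP in the gas phase.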